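`C[c:11]1[n:3][cH:2][cH:5][n:10][n:4]1.C[C:9](C)=[CH2:7]>>C[C@:11]12[N:3]=[CH:2][C@H:5]([N:10]=[N:4]1)[CH2:7][C:9]2(C)C`

`C[c:11]1[n:3][cH:2][cH:5][n:10][n:4]1.CC(=O)[C:9](C)=[CH2:7]>>CC(=O)[C@:9]1(C)[C@@:11]2(C)[N:3]=[CH:2][C@H:5]([N:10]=[N:4]2)[CH2:7]1`

One class holds both reactions shown: taken from left to right as drawn, either one is a Diels-Alder reaction of an azine with an alkene or allene.

Both reactions have the same azine on the left-hand side: a six-membered ring of C11, N3, C2, C5, N10 and N4, with a methyl group on C11. Beside it stands an alkene whose double bond joins the methylene carbon C7 to C9. The right-hand side of each reaction holds one bicyclic molecule. The changes in bonding are common to both members. Two new bonds appear, C11-C9 and C5-C7, and the bridgehead atoms C11 and C5 are then linked by three two-atom bridges: N3 and C2, N4 and N10, C9 and C7. No bond between two atoms is lost outright. C9-C7 drops to a single bond, as do C11-N3, C11-N4, N10-C5 and C2-C5. N3-C2 rises to a double bond, and N4-N10 rises to a double bond. The one changed group stands on C9. In the methyl member, C9 carries two methyl groups; in the acetyl member, an acetyl group replaces one of them. On the left-hand side the acetyl group is bonded to C9 as an alkene carbon. On the right-hand side it is bonded to the same atom, now a ring carbon joined to C11 and C7, so on both sides it stands directly on an atom whose bonds change.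

What is compared throughout is the electronic reaction energy in the gas phase; either member's reaction energy is a difference between the separate, relaxed molecules of the two sides: right-hand side less left-hand side; the same structures, those optimised at B3LYP-D3(BJ)/def2-SVP, are used at both levels; two reaction energies within 1.0 kcal/mol of each other are too close to call; otherwise the more negative one is named as the lower.

At B3LYP-D3(BJ)/def2-SVP the methyl member shows a reaction energy of -11.2 kcal/mol, the acetyl member one of -7.8 kcal/mol; the two differ by 3.4 kcal/mol, with the methyl member the lower.

The methyl member's reaction energy at B3LYP-D3(BJ)/def2-TZVP amounts to -5.3 kcal/mol, the acetyl member's to -1.3 kcal/mol, so that the methyl member lies 4.0 kcal/mol lower.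

On paper, the acetyl member's reaction forwards and the methyl member's backwards add up to an exchange, whose energy is the acetyl member's reaction energy less the methyl member's.

Putting B3LYP-D3(BJ)/def2-TZVP in place of B3LYP-D3(BJ)/def2-SVP shifts the methyl member's reaction energy by +5.9 kcal/mol and the acetyl member's by +6.5 kcal/mol; the difference between the two changes by 0.6 kcal/mol, from +3.4 kcal/mol to +4.0 kcal/mol.

For 319 counted pairs from 277 reactions of the class, this change of level shifts a reaction energy by 5.9 kcal/mol and the difference within a pair by 0.6 kcal/mol, median sizes; in eight pairs out of ten the difference changes by at most 1.2 kcal/mol; a lower member can be named at B3LYP-D3(BJ)/def2-SVP in 233 pairs: at B3LYP-D3(BJ)/def2-TZVP the same member is lower in 206, the other in none, and the call is too close in 27; this pair was itself counted for the class.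

For a pair of the class that was not counted, no correction is applied: the difference at B3LYP-D3(BJ)/def2-SVP is taken over at B3LYP-D3(BJ)/def2-TZVP, and eight times out of ten that misses by 1.2 kcal/mol or less; of the 233 ranked pairs the ranking survives in 206; one reaction energy alone shifts by 5.9 kcal/mol in the median, at least double the 0.6 kcal/mol of a difference; the 1.2 kcal/mol reflects how the differences scatter, not how accurate either level is.

For this pair the rule is off by 0.6 kcal/mol, a miss within the 1.2 kcal/mol that covers eight pairs in ten; the methyl member stays the lower member, at B3LYP-D3(BJ)/def2-SVP and at B3LYP-D3(BJ)/def2-TZVP.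

How often such an estimate holds was counted on some computed cases of the class; for further cases it may hold less often.

The reaction energies are better taken from ωB97M-V/def2-TZVP, which on the same geometries gives -15.6 kcal/mol for the methyl member and -12.2 kcal/mol for the acetyl member.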